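`C[C:3]#[N+:6][CH2-:8].C/[CH:1]=[CH:2]/CC#N>>C[C:3]1=[N:6][CH2:8][C@@H:2](CC#N)[C@@H:1]1C`

`C[C:3]#[N+:6][CH2-:8].C/[CH:1]=[CH:2]/C1CCC1>>C[C:3]1=[N:6][CH2:8][C@@H:2](C2CCC2)[C@@H:1]1C`

Read from left to right, both reactions drawn here are of one class: each is a 1,3-dipolar cycloaddition of a nitrile ylide to an alkene.

The two structures differ at one place: the group on C2 of the alkene is a cyanomethyl group in the cyanomethyl member and a cyclobutyl group in the cyclobutyl member. The cyanomethyl group is a methylene carrying a cyano group. The cyclobutyl group is a four-membered carbon ring joined through one of its ring carbons. The nitrile ylide is the same in the cyanomethyl member and the cyclobutyl member: a chain of C3, N6 and C8, in which C3 bears a methyl group, N6 carries the formal positive charge and the methylene end C8 carries the formal negative charge. Each alkene is drawn trans, and its double bond joins C2 to C1, which bears a methyl group. In both members two bonds form, C3-C1 and C8-C2, while C1-C2 drops to a single bond and C3-N6 drops from a triple to a double bond. No drawn bond breaks. The changed group therefore stands directly on C2, an atom that gains a bond. Each product is a five-membered ring of four carbons and one nitrogen, with one carbon-nitrogen double bond in the ring. In that ring, C8 is a methylene between N6 and C2.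

The zero of both barriers is the separated molecules; electronic energy and the level B3LYP-D3(BJ)/def2-SVP apply to every barrier here; the energies in both media rest on the geometries optimised in the gas phase; two barriers that lie 1.0 kcal/mol or less apart count as too close to call.

In the gas phase one finds a barrier of 2.7 kcal/mol for the cyanomethyl member and of 5.3 kcal/mol for the cyclobutyl member, a gap of 2.6 kcal/mol with the cyanomethyl member as the lower.

The cyanomethyl member comes to a barrier of 5.2 kcal/mol in a conductor-like polarizable continuum model of acetonitrile, the cyclobutyl member to one of 7.2 kcal/mol; the gap is 2.0 kcal/mol, and the lower barrier is the cyanomethyl member's.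

The cyanomethyl member's barrier moves by +2.5 kcal/mol from the gas phase to the conductor-like model of acetonitrile, the cyclobutyl member's by +1.9 kcal/mol; the cyclobutyl member's barrier less the cyanomethyl member's makes a gap of +2.6 kcal/mol before the change and of +2.0 kcal/mol after, a move of 0.6 kcal/mol.

With 128 pairs of 130 reactions of this class counted, a barrier's move has a median size of 2.0 kcal/mol, a gap's move one of 0.5 kcal/mol, and eight of ten gaps move by no more than 1.0 kcal/mol; 94 of the pairs have a gap that is called in the gas phase: in the conductor-like model of acetonitrile the order is kept in 87 of these, turned round in none and too close to call in 7; this pair is one of those counted.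

With a further pair of the class in view, the gap in the conductor-like model of acetonitrile is usually found within 1.0 kcal/mol of the gap in the gas phase; a barrier by itself moves by 2.0 kcal/mol in the median, at least twice as far as a gap (0.5 kcal/mol); what is counted is what the change of medium does to a pair's gap, not the error of the continuum model.

This pair's gap moves by 0.6 kcal/mol, within the allowance of 1.0 kcal/mol; the cyanomethyl member has the lower barrier in the gas phase and in the conductor-like model of acetonitrile alike: the order holds.

How often such an estimate holds was counted on some computed cases of the class; for further cases it may hold less often.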